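Student: When methoxide meets bromoethane and takes a hydrogen, what happens to the bonds along the way, and how high is the hill?

Tutor: Let us begin with what the drawings show. The base is `C[O-:2]`: an oxygen, O2, that carries the negative formal charge and one methyl group. Its partner is `[CH3:4][CH2:1][Br:7]`. There C1 is a methylene carbon that bears the bromine Br7, and its neighbour C4 is the methyl carbon, one of whose hydrogens is H4. On the product side stand `C[OH:2]`, `[CH2:4]=[CH2:1]` and `[Br-:7]`. Reading one side against the other tells us which bonds are involved. O2-H4 forms. H4-C4 breaks. C1-Br7 breaks, and the bromine leaves with the negative charge. C4-C1 rises to a double bond. The shape of the transition state in the calculation is anti.

That leaves open questions. Where on the path does the transition state lie? How long are the three bonds near the top of the hill, and how long are they in the middle of the stretch? Does the hydrogen move from carbon to oxygen while the bromine leaves, or does one event come and then the other? And how high is the barrier?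

Two conventions are needed, and then we can walk. On energies, the level is B3LYP-D3(BJ)/ma-def2-SVP (with p functions on hydrogen) in a conductor-like polarizable continuum model of acetonitrile and the energies are given in electronic energy, unless something else is named; a barrier is counted from the complex of the two partners; the geometries were optimised in that medium too. On the bonds, the bond orders are of Wiberg's kind, in the IAO basis.

Now we go from the reactant end. Look at H4, which sits between C4 and O2, and at the distance from C1 to Br7. In the computed path, 26% into the stretch of the path in which the bonds change, the electronic energy at B3LYP-D3(BJ)/ma-def2-SVP (with p functions on hydrogen) in a conductor-like polarizable continuum model of acetonitrile stands at 5.3 kcal/mol above the complex of the two partners; O2-H4 is 1.54 Å long (bond order 0.21), H4-C4 is 1.19 Å long (0.69), C1-Br7 is 2.32 Å long (0.62).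

Where is the top? As the calculation locates it, the transition state lies at 29% of the stretch of the path in which the bonds change. By the same measure, judged by how far the bond changes have come, the transition state is early.

Beyond the top the same three distances are the ones to watch, and the thing to ask is which atom now holds H4 and where the bromine stands. At the middle of the stretch, 50% into the stretch of the path in which the bonds change, the electronic energy at B3LYP-D3(BJ)/ma-def2-SVP (with p functions on hydrogen) in a conductor-like polarizable continuum model of acetonitrile stands at 11.5 kcal/mol below the complex of the two partners; O2-H4 is 0.99 Å long (bond order 0.73), H4-C4 is 1.74 Å long (0.12), C1-Br7 is 2.52 Å long (0.16).

You can set the two points side by side yourself and read off what each bond has done.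

Next comes your question about sequence. For the hydrogen and its two partners, along the path H4-C4 and O2-H4 change together. For the leaving group and the bond from carbon to hydrogen, along the path C1-Br7 and H4-C4 change together. As for the overall form, the path runs in one stage.

What remains is the height of the hill. The path's own level yields a 5.4 kcal/mol barrier in electronic energy above the complex of the two partners at B3LYP-D3(BJ)/ma-def2-SVP (with p functions on hydrogen) in a conductor-like polarizable continuum model of acetonitrile. A second energy on the same geometries comes out as a 10.0 kcal/mol barrier in electronic energy above the complex of the two partners at ωB97M-V/def2-TZVP//B3LYP-D3(BJ)/ma-def2-SVP (with p functions on hydrogen) in a conductor-like polarizable continuum model of acetonitrile.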